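`CC/[N:8]=[C:7](C)/[CH:3]=[C:9](/C)[O:4][C:5](C)=O`

An ethyl group is bonded to N8 and an acetyl group to O4 in `CC/[N:8]=[C:7](C)/[CH:3]=[C:9](/C)[O:4][C:5](C)=O>>CC[N:8](/[C:7](C)=[CH:3]\[C:9](C)=[O:4])[C:5](C)=O`. The step drawn here, read from left to right, is a 1,5-shift of an acyl group from oxygen to nitrogen. The reactant is an enol acetate: O4 is bonded to C9 and to the acyl carbon C5, which carries a methyl group and a doubly bonded oxygen. C9 bears a methyl group and is double-bonded to C3, a carbon with one hydrogen. C3 is joined by a single bond to C7, the imine carbon, which bears a methyl group and is double-bonded to N8. O4, C9, C3, C7 and N8 make up an open chain of five atoms, with C5 attached at its oxygen end. The product is an amide at N8, which carries the ethyl group, and a ketone at C9. N8-C5 forms and O4-C5 breaks, and C5 passes from O4 to N8. C7-C3 rises to a double bond, and N8-C7 drops to a single bond. C9-O4 rises to a double bond, and C3-C9 drops to a single bond. Each barrier stands above the reactant at its lowest located minimum; all barriers rest on electronic energies from B3LYP-D3(BJ)/def2-SVP; every structure stays as optimised in the gas phase; a solvent model changes the energy alone. From the gas phase to a conductor-like polarizable continuum model of toluene this step's barrier goes from 5.4 kcal/mol to 4.5 kcal/mol; the shift with the change of medium is -0.9 kcal/mol. Looking at all 155 counted steps of this class, the median shift of the barrier is -0.9 kcal/mol; eight of ten lie between -1.5 kcal/mol and -0.2 kcal/mol; this step belongs to those counted and lies within that span. When a further step of the class is taken up, its barrier in the gas phase less 0.9 kcal/mol stands for the one in the conductor-like model of toluene, plus or minus 0.7 kcal/mol, the span's greatest distance from the median; the margin tells how well the one medium's barrier can stand in for the other's, nothing on the continuum model's accuracy; more than half of the median shift is margin here (0.7 kcal/mol of 0.9 kcal/mol): the direction carries to a further step, the size much less so. Put to this step, the rule gives 5.4 kcal/mol less 0.9 kcal/mol, or 4.5 kcal/mol: to the tenth the barrier computed in the conductor-like model of toluene; had nothing been taken off, 0.9 kcal/mol would lie between the two.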